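At the reactant end of the path, before any bond has started to change, the two partners are still intact molecules, and the whole step reads `CC[CH:1]=[N+:5]=[N-:3].COC(=O)[C:7]#[C:9]C(F)(F)F>>CC[C@@H:1]1[N:5]=[N:3][C:7](C(=O)OC)=[C:9]1C(F)(F)F`. The step drawn here, read from left to right, is a 1,3-dipolar cycloaddition of a diazo compound to an alkyne. The diazo compound is `CC[CH:1]=[N+:5]=[N-:3]`. Its reacting unit is a chain of three atoms running from C1 through N5 to N3. C1 carries one hydrogen and an ethyl group, N5 is the central nitrogen with a formal positive charge, and N3 is the end nitrogen with a formal negative charge. As drawn, a double bond joins C1 to N5, and a second double bond joins N5 to N3. The alkyne is `COC(=O)[C:7]#[C:9]C(F)(F)F`. Its triple bond joins C7 and C9, and neither of these carbons bears a hydrogen. C7 bears a methyl ester group, attached through the carbonyl carbon, and C9 bears a trifluoromethyl group, whose carbon holds three fluorines. Each alkyne carbon therefore has one substituent.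

Two bonds form in this step. C1-C9 is a new bond between the carbon of the diazo compound and the alkyne carbon with the trifluoromethyl group. N3-C7 is a new bond between the end nitrogen and the alkyne carbon with the ester group. C1-N5 drops to a single bond, and C9-C7 drops from a triple to a double bond. The product is `CC[C@@H:1]1[N:5]=[N:3][C:7](C(=O)OC)=[C:9]1C(F)(F)F`, one molecule that holds every atom of both partners. Its five-membered ring runs from C1 to N5, on to N3, then to C7 and C9, and back to C1. The two neighbouring nitrogens of this ring are joined by a double bond, and a carbon-carbon double bond joins C7 and C9. The formal charges of the diazo compound are gone. C1 now carries its hydrogen, its ethyl group and two ring bonds, and it is drawn as a stereocentre. The ester group stays on C7 and the trifluoromethyl group on C9, and these two carbons are ring neighbours. At the saddle point the reacting atoms form a ring of five atoms. The calculation follows the path from that saddle point down to both ends.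

Counted from the complex of the two partners, the energies are electronic, at B3LYP-D3(BJ)/def2-SVP in the gas phase; how far a bond has come is measured by the share made of its change in Wiberg bond order from end to end of the path. 6.8 kcal/mol is the barrier, -52.2 kcal/mol the reaction energy. At the saddle point C1-C9 measures 2.23 Å (bond order 0.29) and N3-C7 measures 2.52 Å (bond order 0.16). On the mean the two forming bonds have come 21% of their way at the saddle point; the 233 steps of its class computed alike show a median of 27%, eight of ten between 23% and 30%: this step lies under the lower end of that span. Up to a reaction energy of -44.0 kcal/mol, their median, these steps make up the more downhill half, with saddle points at a median of 25%; the other half at 28%: in this class the bonds have come less far at the saddle points of the more downhill steps; this step is of the more downhill half. Its class beside two others computed alike, in the order of their median reaction energies; each gives that median and the median of how far the bonds have come at the saddle points: this step's class, 233 steps: -44.0 kcal/mol, 27%; a six-electron ring closure of a dienylketene to a cyclohexa-2,4-dienone, 94 steps: -28.2 kcal/mol, 28%; a 1,5-electrocyclisation of a vinyldiazo compound to a 3H-pyrazole, 58 steps: -2.4 kcal/mol, 41%. A next step of this step's class has 4 points to allow for around the class's median: eight of ten or more of its steps keep within that; less far the more downhill that next step is. At the more reliable ωB97M-V/def2-TZVP the median reaction energy for the 1,5-electrocyclisation of a vinyldiazo compound to a 3H-pyrazole would be about -9 kcal/mol in place of -2.4 kcal/mol.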